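The dipole `C/[N+:7]([CH2-:1])=[CH:6]/[C:2](C)=O` has a methyl group on N7, a methylene end at C1, and at C6 one hydrogen and the acetyl group, whose carbonyl carbon is C2. The alkene `C=CC[CH:4]=[CH2:8]` ends in the methylene carbon C8 and carries an allyl group on C4. The reaction as drawn joins the two: `C/[N+:7]([CH2-:1])=[CH:6]/[C:2](C)=O.C=CC[CH:4]=[CH2:8]>>C=CC[C@@H:4]1[C@@H:6]([C:2](C)=O)[N:7](C)[CH2:1][CH2:8]1`. As drawn, from left to right, this step is a 1,3-dipolar cycloaddition of an azomethine ylide to an alkene. C6-C4 and C1-C8 form in the same step, and C4-C8 and C6-N7 each drop to a single bond. The product `C=CC[C@H:4]1[CH2:8][CH2:1][N:7](C)[C@@H:6]1[C:2](C)=O` holds a five-membered ring with one nitrogen in it, and its allyl and acetyl groups stand on neighbouring ring carbons. The saddle point of this step has the endo shape, with allyl as the reference group, and it is s-cis at the carbonyl group on C6. How high is its barrier? To which kind of energy does a quoted number refer, and from which zero is it counted?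

Unless something else is named, barriers are counted from the separated molecules and given in electronic energy, in the gas phase, at ωB97M-V/def2-TZVP//B3LYP-D3(BJ)/def2-SVP. The calculation gives the step a barrier that comes to 5.3 kcal/mol in electronic energy above the separated molecules at ωB97M-V/def2-TZVP//B3LYP-D3(BJ)/def2-SVP in the gas phase. Zero-point energy is the vibrational energy that a molecule retains even in its lowest vibrational state. With that term included, the same saddle point shows a barrier that comes to 6.8 kcal/mol in electronic energy with zero-point energy above the separated molecules at ωB97M-V/def2-TZVP//B3LYP-D3(BJ)/def2-SVP in the gas phase. Enthalpy comes next, with a barrier that comes to 6.1 kcal/mol in enthalpy above the separated molecules at ωB97M-V/def2-TZVP//B3LYP-D3(BJ)/def2-SVP in the gas phase. Free energy is the next kind, and the step then has a barrier that comes to 19.3 kcal/mol in free energy (harmonic, 1 atm) above the separated molecules at ωB97M-V/def2-TZVP//B3LYP-D3(BJ)/def2-SVP in the gas phase. A change of standard state brings a barrier that comes to 17.4 kcal/mol in free energy (harmonic, 1 M) above the separated molecules at ωB97M-V/def2-TZVP//B3LYP-D3(BJ)/def2-SVP in the gas phase. A different treatment of the low modes yields a barrier that comes to 20.0 kcal/mol in free energy (low modes after Grimme, 1 atm) above the separated molecules at ωB97M-V/def2-TZVP//B3LYP-D3(BJ)/def2-SVP in the gas phase. That treatment at the other standard state yields a barrier that comes to 18.1 kcal/mol in free energy (low modes after Grimme, 1 M) above the separated molecules at ωB97M-V/def2-TZVP//B3LYP-D3(BJ)/def2-SVP in the gas phase.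

From where is the barrier counted? The partners offer two zeros, the separated molecules and the complex that they form. From the complex, the step shows a barrier that comes to 11.0 kcal/mol in electronic energy above the complex of the two partners at ωB97M-V/def2-TZVP//B3LYP-D3(BJ)/def2-SVP in the gas phase. How far apart do the two zeros lie? Counted from the complex of the two partners the barrier in electronic energy at B3LYP-D3(BJ)/def2-SVP in the gas phase is 7.6 kcal/mol higher than counted from the separated molecules. Keep basis-set superposition in mind: with a double-zeta basis, partners that sit close use each other's basis functions, so the complex and the saddle point both come out a few kcal/mol too low relative to the separated molecules.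

Where does the step lead? The path ends at the product. The step has a reaction energy that comes to -49.8 kcal/mol in electronic energy between the minima at the two ends of the path at ωB97M-V/def2-TZVP//B3LYP-D3(BJ)/def2-SVP in the gas phase. It also has a reaction energy that comes to -42.6 kcal/mol in electronic energy between the minima at the two ends of the path at B3LYP-D3(BJ)/def2-SVP in the gas phase.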